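`c1(cc(F)cc(OC(F)F)c1)-c1ccc2C[C@H](N(S(c3cccc(c3)C(F)(F)F)(=O)=O)c2c1)[CH2:6][C:2]([N:3]1[CH2:4]C([CH2:5]1)=O)=[O:1]`

Start at the bond C2-N3, which joins the carbonyl carbon C2 to the ring nitrogen N3. `c1(cc(F)cc(OC(F)F)c1)-c1ccc2C[C@H](N(S(c3cccc(c3)C(F)(F)F)(=O)=O)c2c1)[CH2:6][C:2]([N:3]1[CH2:4]C([CH2:5]1)=O)=[O:1]` The step is a turn around the carbon-nitrogen bond in a tertiary amide. N3 belongs to a four-membered ring with a ketone carbon opposite the nitrogen, and the ring methylene carbons C4 and C5 flank N3. C2 carries O1 and the methylene carbon C6. From C6 the chain leads to a five-membered ring fused to a benzene ring. The nitrogen of that five-membered ring bears a sulfonyl group with a trifluoromethyl-substituted phenyl ring, and the fused benzene ring carries a phenyl ring with fluorine and difluoromethoxy groups. All of this hangs off C6, away from the turning bond. OrbMol v2 (a neural network potential) supplied energies and structures. What does the drawing leave open? Which ring carbon sits beside O1, how does the amide bond respond to the turn, and what does the climb cost you?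

Take the first question. C4 and C5 trade places: C4 is on the side of O1 at the start, C5 at the end. Now follow the turn through the torsions. The torsion angle O1-C2-N3-C5 runs from about 165° through 48° in the transition state to about 20°. The torsion O1-C2-N3-C4 moves from about 20° through -57° in the transition structure to about 170°. At the transition state both groups on N3 lean toward O1, one on each face of the carbonyl plane. What happens to the turning bond itself? C2-N3 reads 1.44 Å in the transition state, against 1.35 Å at the start and 1.35 Å at the end. And the nitrogen? At the start the angle sum at N3 is 353°, at the saddle point about 320°, at the end 355°. OrbMol v2 aims to copy ωB97M-V/def2-TZVPD. Does the carbonyl group take part? C2-O1 measures 1.21 Å at the saddle, against 1.22 Å at the start and 1.22 Å at the end, and at the start C2-C6 is 1.52 Å, at the saddle point 1.51 Å, at the end 1.52 Å.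

Now for the energies. Energies are gas-phase electronic energy, counted from the starting minimum, except where stated. The climb costs you a 17.4 kcal/mol barrier in electronic energy. The path was traced from one starting conformer. Add the thermal terms and you read 17.6 kcal/mol as the free energy of activation at 298 K and one atmosphere (Grimme's treatment of low modes). What separates the two ends? End minus start is 0.4 kcal/mol in electronic energy, too little to call one the lower. The free energy of the step at 298 K comes to 0.3 kcal/mol. Only one of the two ways over the top was followed.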